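`CC(=O)[N:8]=[S@:7](c1ccccc1)[CH2:4][C:5](C#N)=[CH2:2]`

A: N8 bears an acetyl group and is double-bonded to the sulfur S7, which also carries a phenyl ring and the methylene carbon C4. Next to C4 sits C5, which bears the cyano group and is double-bonded to the methylene end C2. The reaction as drawn is `CC(=O)[N:8]=[S@:7](c1ccccc1)[CH2:4][C:5](C#N)=[CH2:2]>>CC(=O)[N:8]([CH2:2][C:5](C#N)=[CH2:4])[S:7]c1ccccc1`.

B: Which bonds change?

A: C2-N8 forms and C4-S7 breaks. C5-C4 rises to a double bond, and C2-C5 drops to a single bond.

A: The step drawn here, read from left to right, is a [2,3] rearrangement of an allyl sulfilimine to an N-allyl sulfenamide.

B: What would one expect for the barrier from these structures?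

A: The forecaster reasoned that the sulfur-nitrogen bond would be ylide-like, with negative character on nitrogen and positive character on sulfur. It reasoned that nitrogen should be a ready nucleophile and that the sulfur-carbon bond should be predisposed to leave. The cyano group should make C2 an inviting site for nucleophilic approach. The acetyl group should blunt the nucleophilicity of nitrogen. The forecaster judged the barrier by netting out these opposing effects.

B: And the reaction energy?

A: The forecaster reasoned that a weak sulfur-carbon bond and a semipolar sulfur-nitrogen double bond would give way to a strong carbon-nitrogen bond and a normal sulfur-nitrogen single bond. It expected the loss of charge separation to make the step downhill.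

B: Then let us turn to the calculation.

A: Unless something else is named, an energy here is an electronic energy at ωB97M-V/def2-TZVP on geometries from B3LYP-D3(BJ)/def2-SVP in the gas phase and a barrier is counted from the reactant at its lowest located minimum.

B: How high is the saddle point?

A: The calculation gives a 20.9 kcal/mol barrier in electronic energy above the reactant at its lowest located minimum at ωB97M-V/def2-TZVP//B3LYP-D3(BJ)/def2-SVP in the gas phase. The blind forecast of 20.0 kcal/mol for the barrier in electronic energy above the reactant at its lowest located minimum at ωB97M-V/def2-TZVP//B3LYP-D3(BJ)/def2-SVP in the gas phase came out 0.9 kcal/mol too low, which counts as a hit.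

B: And with zero-point energy?

A: The step then carries a 20.0 kcal/mol barrier in electronic energy with zero-point energy above the reactant at its lowest located minimum at ωB97M-V/def2-TZVP//B3LYP-D3(BJ)/def2-SVP in the gas phase.

B: Enthalpy?

A: Here the step has a 19.7 kcal/mol barrier in enthalpy above the reactant at its lowest located minimum at ωB97M-V/def2-TZVP//B3LYP-D3(BJ)/def2-SVP in the gas phase. Going from electronic energy to enthalpy at B3LYP-D3(BJ)/def2-SVP in the gas phase lowers the barrier, counted from the reactant at its lowest located minimum, by 1.2 kcal/mol.

B: Free energy?

A: The harmonic treatment yields a 20.4 kcal/mol barrier in free energy (harmonic, 1 atm) above the reactant at its lowest located minimum at ωB97M-V/def2-TZVP//B3LYP-D3(BJ)/def2-SVP in the gas phase. Going from electronic energy to free energy (harmonic, 1 atm) at B3LYP-D3(BJ)/def2-SVP in the gas phase moves the barrier, counted from the reactant at its lowest located minimum, by 0.5 kcal/mol: the two values count as about the same.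

B: And the low modes?

A: Treated after Grimme, they leave a 20.2 kcal/mol barrier in free energy (low modes after Grimme, 1 atm) above the reactant at its lowest located minimum at ωB97M-V/def2-TZVP//B3LYP-D3(BJ)/def2-SVP in the gas phase.

B: What is the standard state?

A: For a dissolved species, the standard state is the reference concentration at which its free energy is stated. The molar state brings a 20.4 kcal/mol barrier in free energy (harmonic, 1 M) above the reactant at its lowest located minimum at ωB97M-V/def2-TZVP//B3LYP-D3(BJ)/def2-SVP in the gas phase. With the low modes after Grimme, the molar state brings a 20.2 kcal/mol barrier in free energy (low modes after Grimme, 1 M) above the reactant at its lowest located minimum at ωB97M-V/def2-TZVP//B3LYP-D3(BJ)/def2-SVP in the gas phase.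

B: Where else can the count start?

A: The path has a starting point of its own. Counted from there, the step has a 15.6 kcal/mol barrier in electronic energy above the minimum at the reactant end of the path at ωB97M-V/def2-TZVP//B3LYP-D3(BJ)/def2-SVP in the gas phase.

B: Where does the step lead?

A: The geometry level shows a reaction energy that comes to -30.3 kcal/mol in electronic energy between the minima at the two ends of the path at B3LYP-D3(BJ)/def2-SVP in the gas phase. The path has a reaction energy that comes to -23.6 kcal/mol in electronic energy between the minima at the two ends of the path at ωB97M-V/def2-TZVP//B3LYP-D3(BJ)/def2-SVP in the gas phase. The step carries a reaction energy that comes to -22.8 kcal/mol in electronic energy between the reactant and the product, each at its lowest located minimum at ωB97M-V/def2-TZVP//B3LYP-D3(BJ)/def2-SVP in the gas phase. The blind forecast of -27.0 kcal/mol for the reaction energy in electronic energy between the reactant and the product, each at its lowest located minimum at ωB97M-V/def2-TZVP//B3LYP-D3(BJ)/def2-SVP in the gas phase came out 4.2 kcal/mol too low.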